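A: How high is the barrier for this step, and how much does the number depend on the level of theory?

B: Start with the drawing, `C[C:6](/[CH:4]=[C:1](/c1cccc(Cl)c1)[CH:5]=[CH2:3])=[C:9]=O>>C[C:6]1=[CH:4][C:1](c2cccc(Cl)c2)=[CH:5][CH2:3][C:9]1=O`, and look at what sits around the reacting atoms. C9 is the ketene carbon, bonded to the oxygen and to C6. C6 carries a methyl group and is joined to C4. C4 is a bare ring-to-be methine, and its neighbour C1 carries the chlorophenyl group. C1 is also joined to C5, and C3 is the methylene end of the vinyl group that starts at C5. So the chain ends at C9 and C3, and these two atoms are the ones that meet.

C9-C3 forms. The drawn product has a six-membered ring made of C9, C6, C4, C1, C5 and C3. In it, C6-C4 rises to a double bond, and so does C1-C5. C9-C6, C4-C1 and C5-C3 each drop to a single bond. The step drawn here, read from left to right, is a six-electron ring closure of a dienylketene to a cyclohexa-2,4-dienone.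

The saddle point and the minima on both sides were optimised at B3LYP-D3(BJ)/def2-SVP, and each other level is a single point on those geometries. Two questions are open. What does each other level do to the barrier, and how high is the barrier at each one? What follows is electronic energy at B3LYP-D3(BJ)/def2-SVP in the gas phase wherever nothing else is named, with each barrier counted from the minimum at the reactant end of the path.

Take the shifts, one level at a time, beginning with the other B3LYP level. Set against B3LYP-D3(BJ)/def2-SVP, B3LYP/6-31G(d)//B3LYP-D3(BJ)/def2-SVP moves the barrier, counted from the minimum at the reactant end of the path, by 0.3 kcal/mol, which counts as about the same, both in electronic energy in the gas phase. The remaining level has a different functional and a different basis set. Set against B3LYP-D3(BJ)/def2-SVP, ωB97X-D/6-311+G(d,p)//B3LYP-D3(BJ)/def2-SVP raises the barrier, counted from the minimum at the reactant end of the path, by 3.7 kcal/mol, both in electronic energy in the gas phase.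

How high, then, is the barrier itself? On the geometries optimised at B3LYP-D3(BJ)/def2-SVP, the saddle point's and those of the minima on both sides, the barrier in electronic energy above the minimum at the reactant end of the path in the gas phase comes to 6.3 kcal/mol at B3LYP-D3(BJ)/def2-SVP, 6.7 kcal/mol at B3LYP/6-31G(d) and 10.1 kcal/mol at ωB97X-D/6-311+G(d,p).

What about the two ends of the path, `C=C/C(=C\C(C)=C=O)c1cccc(Cl)c1` and `CC1=CC(c2cccc(Cl)c2)=CCC1=O`? The calculation places them apart by a -33.1 kcal/mol reaction energy in electronic energy between the minima at the two ends of the path at B3LYP-D3(BJ)/def2-SVP in the gas phase. The first single point yields a -33.5 kcal/mol reaction energy in electronic energy between the minima at the two ends of the path at B3LYP/6-31G(d)//B3LYP-D3(BJ)/def2-SVP in the gas phase. The second single point yields a -34.2 kcal/mol reaction energy in electronic energy between the minima at the two ends of the path at ωB97X-D/6-311+G(d,p)//B3LYP-D3(BJ)/def2-SVP in the gas phase.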